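Let us write the step on the board and look at what sits on the reacting atoms: `[CH:3]#[N+:5][NH-:6].CC(C)[C:7]1=[CH:8]CCC1>>CC(C)[C@@:7]12CCC[C@@H:8]1[NH:6][N:5]=[CH:3]2`. On the left, C3 carries one hydrogen and N6 carries one hydrogen. Between them stands N5 with the positive formal charge, and the negative one lies on N6. On the right-hand partner, C7 carries the isopropyl group and a ring methylene, while C8 carries one hydrogen and a ring methylene. That alkene sits in a five-membered carbon ring.

The step drawn here, read from left to right, is a 1,3-dipolar cycloaddition of a nitrile imine to an alkene.

Two new bonds form, C3-C7 and N6-C8. The ring that closes runs through C3, N5, N6, C8 and C7. C7-C8 drops to a single bond, and C3-N5 drops from a triple to a double bond.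

How high should the climb be, and how far down should the step go? The forecaster reasoned that a dipole with only hydrogens on its ends should be small and highly reactive. It reasoned that an internal, alkyl-rich alkene should be a poorer partner than a terminal one. It expected a price for the quaternary centre that would form at C7. The forecaster concluded that the barrier should lie somewhat above that of the parent dipole with a simple terminal alkene. The forecaster reasoned that trading two pi bonds for two sigma bonds should make the step strongly exothermic. It expected the fused bicyclic product to trim that gain slightly.

Now we fix our terms. The setting, unless another is named: electronic energy, ωB97M-V/def2-TZVP//B3LYP-D3(BJ)/def2-SVP, the gas phase, with a barrier measured from the separated molecules. In the calculation, the climb comes out as an 8.8 kcal/mol barrier at ωB97M-V/def2-TZVP//B3LYP-D3(BJ)/def2-SVP in the gas phase, in electronic energy, above the separated molecules. On this climb, the blind forecast of 13.0 kcal/mol for the barrier in electronic energy above the separated molecules at ωB97M-V/def2-TZVP//B3LYP-D3(BJ)/def2-SVP in the gas phase proved 4.2 kcal/mol too high.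

Let us walk through the kinds of energy, starting from that bare electronic value. Next on the board comes a 10.1 kcal/mol barrier at ωB97M-V/def2-TZVP//B3LYP-D3(BJ)/def2-SVP in the gas phase, in electronic energy with zero-point energy, above the separated molecules. The enthalpy entry is a 9.4 kcal/mol barrier at ωB97M-V/def2-TZVP//B3LYP-D3(BJ)/def2-SVP in the gas phase, in enthalpy, above the separated molecules. The free energy of activation is the Gibbs energy of the saddle point minus that of the separated reactants in their standard state. For that quantity we write a 22.2 kcal/mol barrier at ωB97M-V/def2-TZVP//B3LYP-D3(BJ)/def2-SVP in the gas phase, in free energy (harmonic, 1 atm), above the separated molecules. Treating the low modes after Grimme, we have a 22.4 kcal/mol barrier at ωB97M-V/def2-TZVP//B3LYP-D3(BJ)/def2-SVP in the gas phase, in free energy (low modes after Grimme, 1 atm), above the separated molecules. Changing the standard state, the harmonic treatment gives a 20.3 kcal/mol barrier at ωB97M-V/def2-TZVP//B3LYP-D3(BJ)/def2-SVP in the gas phase, in free energy (harmonic, 1 M), above the separated molecules. The Grimme treatment in that state gives a 20.5 kcal/mol barrier at ωB97M-V/def2-TZVP//B3LYP-D3(BJ)/def2-SVP in the gas phase, in free energy (low modes after Grimme, 1 M), above the separated molecules.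

Now we keep the structures and change the level of theory. On the geometries optimised at B3LYP-D3(BJ)/def2-SVP, the saddle point's and those of the minima on both sides, the barrier in electronic energy above the separated molecules in the gas phase comes to 5.5 kcal/mol at B3LYP-D3(BJ)/def2-SVP, 8.0 kcal/mol at B3LYP-D3(BJ)/def2-TZVP, 7.0 kcal/mol at M06-2X/6-31G(d), 8.5 kcal/mol at ωB97X-D/6-311+G(d,p) and 8.8 kcal/mol at ωB97M-V/def2-TZVP. Taking the geometry's own level as our reference, going from B3LYP-D3(BJ)/def2-SVP to B3LYP-D3(BJ)/def2-TZVP//B3LYP-D3(BJ)/def2-SVP, in electronic energy in the gas phase, raises the barrier, counted from the separated molecules, by 2.5 kcal/mol. From the same reference, going from B3LYP-D3(BJ)/def2-SVP to M06-2X/6-31G(d)//B3LYP-D3(BJ)/def2-SVP, in electronic energy in the gas phase, raises the barrier, counted from the separated molecules, by 1.5 kcal/mol. Finally, going from B3LYP-D3(BJ)/def2-SVP to ωB97X-D/6-311+G(d,p)//B3LYP-D3(BJ)/def2-SVP, in electronic energy in the gas phase, raises the barrier, counted from the separated molecules, by 3.0 kcal/mol.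

Where does the step lead? The path ends with a -62.4 kcal/mol reaction energy at ωB97M-V/def2-TZVP//B3LYP-D3(BJ)/def2-SVP in the gas phase, in electronic energy, between the minima at the two ends of the path. The geometry's own level has a -54.8 kcal/mol reaction energy at B3LYP-D3(BJ)/def2-SVP in the gas phase, in electronic energy, between the minima at the two ends of the path. The relaxed molecules give a -68.1 kcal/mol reaction energy at ωB97M-V/def2-TZVP//B3LYP-D3(BJ)/def2-SVP in the gas phase, in electronic energy, between the separate, relaxed molecules of the two sides. The blind forecast of -48.0 kcal/mol for the reaction energy in electronic energy between the separate, relaxed molecules of the two sides at ωB97M-V/def2-TZVP//B3LYP-D3(BJ)/def2-SVP in the gas phase proved 20.1 kcal/mol too high.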